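What sits on the reacting atoms, straight off the drawing of `COC(=O)[N-:2]/[N+:6](C)=[N:1]/C.CC(=O)O[CH:5]=[CH2:8]>>COC(=O)[N:2]1[N:6](C)[N:1](C)[C@@H:5](OC(C)=O)[CH2:8]1`: a methoxycarbonyl group on N2, methyl groups on N6 and N1, an acetoxy group on C5, and two hydrogens on C8. The step drawn here, read from left to right, is a 1,3-dipolar cycloaddition of an azimine to an alkene. The azimine is `C/[N:1]=[N+:6](\C)[N-:2]C(=O)OC`, a chain of three nitrogens running N2, N6, N1. N2 carries the formal negative charge, N6 carries the formal positive charge, and N6 is double-bonded to N1. The alkene is vinyl acetate, `[CH2:8]=[CH:5]OC(C)=O`: C5 is the carbon bearing the acetate oxygen and one hydrogen, and C8 is its methylene end. Two bonds form. N1-C5 joins the methyl-bearing terminal nitrogen to the acetoxy-bearing carbon, and N2-C8 joins the nitrogen with the methoxycarbonyl group to the methylene end. N1-N6 drops to a single bond, and C5-C8 drops to a single bond. The product, `COC(=O)[N:2]1[CH2:8][C@H:5](OC(C)=O)[N:1](C)[N:6]1C`, is a saturated five-membered ring of three nitrogens and two carbons, and it carries no formal charges. As drawn, C5 in the product is a stereocentre with four different substituents: hydrogen, the acetoxy group, N1 and C8. The transition state is exo, with acetoxy as the reference group, and at the saddle point the reacting atoms form a ring of five atoms. A barrier is counted from the separated molecules; the geometries are those optimised in the gas phase, and a solvent model enters by single-point energies on them; all barriers rest on electronic energies from B3LYP-D3(BJ)/def2-SVP. From the gas phase to a conductor-like polarizable continuum model of acetonitrile this step's barrier goes from 2.3 kcal/mol to 6.1 kcal/mol, a shift of +3.8 kcal/mol with the change of medium. With 203 steps of this class counted, the barrier shifts by a median of +4.1 kcal/mol, in eight of ten steps by +1.7 kcal/mol to +6.3 kcal/mol; this step belongs to those counted and lies within that span. Where a further step of this class comes in, the class's rule gives that step's barrier in the conductor-like model of acetonitrile as the one in the gas phase plus 4.1 kcal/mol, in most cases within 2.4 kcal/mol, the farthest that the span runs from its median; the margin is on the shift alone, not on how true the continuum model is; the margin of this class is larger than half of its median shift (2.4 kcal/mol against 4.1 kcal/mol): in eight of ten counted steps the barrier shifts the same way, by +1.7 kcal/mol at one end and +6.3 kcal/mol at the other. Worked through for this step, 2.3 kcal/mol plus 4.1 kcal/mol equals 6.4 kcal/mol, while the conductor-like model of acetonitrile gives 6.1 kcal/mol, and that leaves 0.3 kcal/mol, inside the margin; the barrier in the gas phase, left as it is, lies 3.8 kcal/mol from the value computed in the conductor-like model of acetonitrile.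

How often such an estimate holds was counted on some computed cases of the class; for further cases it may hold less often.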